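`[CH:4]#[N+:8][CH2-:7].CO/[CH:3]=[CH:6]/C#N`

Two carbon-carbon bonds have to be made in this case, C4-C6 and C7-C3, and none has to be broken outright. The reaction as labelled is `[CH:4]#[N+:8][CH2-:7].CO/[CH:3]=[CH:6]/C#N>>CO[C@H:3]1[CH2:7][N:8]=[CH:4][C@@H:6]1C#N`. One partner, `[CH:4]#[N+:8][CH2-:7]`, is a chain of three heavy atoms: C4 bears one hydrogen and is drawn with a triple bond to the positively charged N8, and N8 carries the methylene carbon C7, which is drawn with the negative charge. The other partner, `CO/[CH:3]=[CH:6]/C#N`, is an alkene whose C3 bears the methoxy group and whose C6 bears the cyano group. In the product `CO[C@H:3]1[CH2:7][N:8]=[CH:4][C@@H:6]1C#N` the atoms C3, C7, N8, C4 and C6 make up a five-membered ring, with the methoxy and cyano groups on neighbouring ring carbons. As the ring is drawn, C6-C3 drops to a single bond and C4-N8 drops from a triple to a double bond.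

The drawn structures leave several things open. How high is the barrier? Where on the path does the transition state lie? How far has each of the two new bonds come at a given point, and does the path pass through any intermediate?

Two conventions are needed to follow the path. For the bonding, by bond order is meant the Wiberg bond order in the IAO basis. For the energies, what follows is electronic energy at B3LYP-D3(BJ)/def2-SVP in the gas phase wherever nothing else is named, with each barrier counted from the complex of the two partners.

The place to begin is the reactant end of the path, with attention to the two carbon-carbon contacts that are to become the ring bonds: at 3% of the stretch of the path in which the bonds change the electronic energy at B3LYP-D3(BJ)/def2-SVP in the gas phase is 7.5 kcal/mol above the complex of the two partners, with C4-C6 at 2.75 Å (bond order 0.05), C7-C3 at 2.74 Å (0.06).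

The next matter is the top of the profile and its position. In the calculation, the transition state comes at 35% of the stretch of the path in which the bonds change, and judged by how far the bond changes have come, the transition state is early. The climb to it is a barrier in electronic energy above the complex of the two partners at B3LYP-D3(BJ)/def2-SVP in the gas phase that comes to 13.5 kcal/mol. A single-point evaluation on the same geometries yields a barrier in electronic energy above the complex of the two partners at ωB97M-V/def2-TZVP//B3LYP-D3(BJ)/def2-SVP in the gas phase that comes to 14.5 kcal/mol.

As for an intermediate, the path runs in one stage.

What remains is the progress of each new bond, taken one at a time. For the bond at the cyano-bearing carbon, C4-C6 reaches half of its change at 55% of the stretch of the path in which the bonds change. For the bond at the methoxy-bearing carbon, C7-C3 reaches half of its change at 48% of that stretch.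

A point beyond the transition state, on the product side, lets both contacts and the energy be inspected at once: at 49% of the stretch of the path in which the bonds change the electronic energy at B3LYP-D3(BJ)/def2-SVP in the gas phase is 10.1 kcal/mol above the complex of the two partners, with C4-C6 at 2.26 Å (bond order 0.40), C7-C3 at 2.20 Å (0.50).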